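`CC[C:5]#[N+:9][N-:7][C:6](C)=[CH2:2]`

A: An ethyl group sits on C5, a methyl group sits on C6, and C2 is a methylene end with two hydrogens. C5 is also the carbon of the triple bond to N9, which bears the positive formal charge. N7 bears the negative formal charge and links N9 to C6, and C6 is drawn with a double bond to C2. The step as drawn is `CC[C:5]#[N+:9][N-:7][C:6](C)=[CH2:2]>>CC[C:5]1=[N:9][N:7]=[C:6](C)[CH2:2]1`.

B: Then the chain runs C5, N9, N7, C6, C2, and its two ends are C5 and C2. Both sides hold the same atoms, one molecule each.

A: As drawn, from left to right, this step is a 1,5-electrocyclisation of an N-vinyl nitrile imine.

B: Read the bonds off the drawing for me.

A: C5-C2 forms, and it is the one new bond. C6-C2 drops to a single bond. N7-C6 rises to a double bond. C5-N9 is drawn triple on the left and double on the right. The right-hand structure is a five-membered ring with two nitrogens side by side. It carries the ethyl group and the methyl group as the left-hand structure does, and both formal charges are gone. C2 keeps its two hydrogens and stands between C5 and C6 in the ring.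

B: That is the drawing. Now for the path, from the reactant end onward. In which terms do we read it?

A: Energies are given in electronic energy at B3LYP-D3(BJ)/def2-SVP in the gas phase, unless something else is named, and a barrier is counted from the minimum at the reactant end of the path. Bond orders are Wiberg bond orders in the IAO basis.

B: Where does the transition state lie?

A: The transition state is reached at 30% of the stretch of the path in which the bonds change.

B: Take the new bond there, C5-C2. What are its length and order?

A: The point at 30% of the stretch of the path in which the bonds change has an electronic energy at B3LYP-D3(BJ)/def2-SVP in the gas phase of 17.4 kcal/mol above the minimum at the reactant end of the path, with 2.40 Å for C5-C2 (bond order 0.32).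

B: And how high is that climb?

A: The climb comes out as a barrier of 17.4 kcal/mol in electronic energy above the minimum at the reactant end of the path at B3LYP-D3(BJ)/def2-SVP in the gas phase. Beside it stands a barrier of 14.2 kcal/mol in electronic energy above the minimum at the reactant end of the path at ωB97M-V/def2-TZVP//B3LYP-D3(BJ)/def2-SVP in the gas phase.

B: How far has the bond change come at that point?

A: Judged by how far the bond change has come at the transition state, 26% (under 40% early, over 60% late), the transition state is early; the per cent of the stretch says where it lies on the way, which is another measure.

B: Where along the stretch is C5-C2 half changed?

A: C5-C2 is half changed at 49% of the stretch of the path in which the bonds change. Along the path the bonds change in one stage.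

B: What does C5-C2 look like toward the close of the stretch?

A: The point at 98% of the stretch of the path in which the bonds change has an electronic energy at B3LYP-D3(BJ)/def2-SVP in the gas phase of 24.9 kcal/mol below the minimum at the reactant end of the path, with 1.66 Å for C5-C2 (bond order 0.95). The point at 98% of that stretch is not the path's end: its energy stands 14.4 kcal/mol above the minimum at the product end of the path. The step has a -39.3 kcal/mol reaction energy in electronic energy between the minima at the two ends of the path at B3LYP-D3(BJ)/def2-SVP in the gas phase. This step's reaction energy is better taken from ωB97M-V/def2-TZVP, which on the same geometries gives -50.1 kcal/mol.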